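Look at the ring of atoms in which the bonds change: at the saddle point of this step the reacting atoms form a ring of six, and you can name them from the reaction as drawn, `FC(F)(F)[C:8](=[O:7])[O:1][CH2:5][CH2:2]CCl>>FC(F)(F)[C:8]([OH:7])=[O:1].ClC[CH:2]=[CH2:5]`. Going round that ring, you meet H2, O7, C8, O1, C5 and C2. On the left stands one molecule, the ester `O=C(OCCCCl)C(F)(F)F`. On the right stand two, the acid `O=C(O)C(F)(F)F` and the alkene `C=CCCl`. As drawn, from left to right, this step is an ester pyrolysis (syn elimination of an acid from a carboxylic or carbonic ester).

Now let us walk through the bonds, one atom at a time. Where is H2? In the ester it is bonded to C2, and in the acid it is bonded to O7, so the H2-C2 bond breaks and the H2-O7 bond forms. What happens to O1? In the ester it joins C8 to C5, and in the products it is bonded to C8 alone, so the C5-O1 bond breaks. That gives you one bond that forms and two that break.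

Three further bonds stay in place and change their order. The C2-C5 bond rises to a double bond, and this is the double bond of the alkene. The O1-C8 bond rises to a double bond as well, while the C8-O7 bond drops to a single bond. Notice what this does to the two oxygens: O7 is the carbonyl oxygen of the ester and the hydroxyl oxygen of the acid, and O1 is the ester's linking oxygen and the acid's carbonyl oxygen.

What do the reacting atoms carry besides? C8 bears the trifluoromethyl group, and that group stays on it through the step. C5 is a methylene carbon with two hydrogens, and it ends up as the methylene end of the alkene. C2 bears H2, a second hydrogen and the chloromethyl group. Once H2 has gone, C2 keeps that second hydrogen and the chloromethyl group. The chlorine stands on a carbon next to C2, outside the ring of reacting atoms, and its bond to that carbon is unchanged in the products.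

At B3LYP-D3(BJ)/def2-SVP in the gas phase: electronic energies, counted from the minimum at the reactant end of the path; a bond's progress is the share made of its change in Wiberg bond order between the path's two ends. This step's barrier is 47.1 kcal/mol and its reaction energy +14.1 kcal/mol. The saddle point has H2-O7 at 1.31 Å (bond order 0.36), H2-C2 at 1.33 Å (bond order 0.45) and C5-O1 at 2.04 Å (bond order 0.33). There the three forming and breaking bonds have come 54% of their way on the mean; in its class, 208 steps computed alike, the median is 53% and eight of ten lie between 50% and 55%: this step lies at the upper edge of that span, within a point of its end. These steps split at their median reaction energy, +8.8 kcal/mol: the less uphill half has its saddle points at a median of 52%, the other half at 53%: within a point of each other: in this class the two halves do not part; this step is of the more uphill half. Three classes, computed alike and ordered by their median reaction energies, each with that median and, behind it, the median of how far the bonds have come at its saddle points: 126 steps of the kind a 1,3-dipolar cycloaddition of an azomethine imine to an alkene: -37.4 kcal/mol, 31%; 190 steps of the kind a propargyl Claisen-type [3,3]-sigmatropic rearrangement to an allene: -24.2 kcal/mol, 38%; this step's own class, 208 steps: +8.8 kcal/mol, 53%. Within 3 points of the median of this step's class: there lie eight of ten or more of its steps, and so much a next step of the class has to allow for.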